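Student: My notes give several different numbers for the barrier of this ring opening, so which one is the barrier?

Tutor: Let us begin with the structures, since every one of those numbers belongs to the same step: `c1ccc([C:5]2=[N:6][C@@H:3](c3ccco3)[CH2:7]2)cc1>>c1ccc([C:5](/[N:6]=[CH:3]/c2ccco2)=[CH2:7])cc1`. C7-C3 breaks. C5-N6 drops to a single bond, while C7-C5 and N6-C3 each rise to a double bond. C5 carries the phenyl ring and C3 carries the furan ring. The reactant has a ring of four atoms, and the product has that ring open. As drawn, from left to right, this step is a four-electron ring opening of a 1-azetine.

Two questions are open. How high is the saddle point between these two ends? And what happens to that height when we change the kind of energy, or the point where the count starts?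

We need a common footing before any height: barriers are counted from the reactant at its lowest located minimum; unless something else is named they are given in electronic energy, in the gas phase, at ωB97M-V/def2-TZVP//B3LYP-D3(BJ)/def2-SVP. On that footing, the step has a barrier of 30.9 kcal/mol in electronic energy above the reactant at its lowest located minimum at ωB97M-V/def2-TZVP//B3LYP-D3(BJ)/def2-SVP in the gas phase.

Now we go through the kinds of energy one at a time. With zero-point energy included, the step has a barrier of 29.2 kcal/mol in electronic energy with zero-point energy above the reactant at its lowest located minimum at ωB97M-V/def2-TZVP//B3LYP-D3(BJ)/def2-SVP in the gas phase. Going from electronic energy to electronic energy with zero-point energy at B3LYP-D3(BJ)/def2-SVP in the gas phase lowers the barrier, counted from the reactant at its lowest located minimum, by 1.7 kcal/mol. Enthalpy is the next kind, and here the step has a barrier of 29.2 kcal/mol in enthalpy above the reactant at its lowest located minimum at ωB97M-V/def2-TZVP//B3LYP-D3(BJ)/def2-SVP in the gas phase. Going from electronic energy to enthalpy at B3LYP-D3(BJ)/def2-SVP in the gas phase lowers the barrier, counted from the reactant at its lowest located minimum, by 1.7 kcal/mol.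

Free energy comes next, and the step has a barrier of 29.7 kcal/mol in free energy (harmonic, 1 atm) above the reactant at its lowest located minimum at ωB97M-V/def2-TZVP//B3LYP-D3(BJ)/def2-SVP in the gas phase. With the low modes treated after Grimme, the step has a barrier of 29.4 kcal/mol in free energy (low modes after Grimme, 1 atm) above the reactant at its lowest located minimum at ωB97M-V/def2-TZVP//B3LYP-D3(BJ)/def2-SVP in the gas phase. Going from electronic energy to free energy (low modes after Grimme, 1 atm) at B3LYP-D3(BJ)/def2-SVP in the gas phase lowers the barrier, counted from the reactant at its lowest located minimum, by 1.5 kcal/mol.

One choice remains within free energy. The standard state of a free energy for a dissolved species is the reference concentration at which each species is counted. On that footing, the harmonic treatment gives a barrier of 29.7 kcal/mol in free energy (harmonic, 1 M) above the reactant at its lowest located minimum at ωB97M-V/def2-TZVP//B3LYP-D3(BJ)/def2-SVP in the gas phase. The treatment after Grimme gives a barrier of 29.4 kcal/mol in free energy (low modes after Grimme, 1 M) above the reactant at its lowest located minimum at ωB97M-V/def2-TZVP//B3LYP-D3(BJ)/def2-SVP in the gas phase.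

Now, where does the count start? This step has one molecule on its left side, so there are no partners and no complex to weigh against separated molecules. The count can also start at the end of the path itself, and from there the step has a barrier of 30.9 kcal/mol in electronic energy above the minimum at the reactant end of the path at ωB97M-V/def2-TZVP//B3LYP-D3(BJ)/def2-SVP in the gas phase.

Finally, where does the step lead? It ends at the open product, `C=C(/N=C/c1ccco1)c1ccccc1`.

The step has a -2.0 kcal/mol reaction energy in electronic energy between the minima at the two ends of the path at ωB97M-V/def2-TZVP//B3LYP-D3(BJ)/def2-SVP in the gas phase.

The path shows a -8.6 kcal/mol reaction energy in electronic energy between the minima at the two ends of the path at B3LYP-D3(BJ)/def2-SVP in the gas phase.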